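`CCC[CH2:7][OH:4].FC(F)[C:5](C(F)(F)F)=[O:2]`

On the carbonyl carbon C5 of `[O:2]=[C:5](C(F)F)C(F)(F)F` sit a difluoromethyl group and a trifluoromethyl group. On C5 of `O=C(C1CC1)C(F)(F)F` sit a cyclopropyl ring and the same trifluoromethyl group. The partner of both ketones is the alcohol `CCC[CH2:7][OH:4]`, whose C7 carries H7 and whose O4 carries H4. For the difluoromethyl member the reaction as drawn is `CCC[CH2:7][OH:4].FC(F)[C:5](C(F)(F)F)=[O:2]>>CCC[CH:7]=[O:4].FC(F)[C@H:5](C(F)(F)F)[OH:2]`. H7-C5 and H4-O2 form, H7-C7 and O4-H4 break, and the alcohol ends as the aldehyde `CCCC=O`. The one group that differs stands directly on C5, an atom that gains a bond.

What should this change do to the barrier? The forecaster reasoned that the cyclopropyl ring would feed electron density into the carbon-oxygen double bond and leave C5 less willing to accept a hydride. The forecaster expected the difluoromethyl group to pull electron density from C5 and to stabilise the charge building on O2. The forecaster concluded that the difluoromethyl member should have the lower barrier, and it expected a clear gap between the two.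

Unless the sentence names something else, read every energy as electronic energy at ωB97M-V/def2-TZVP on geometries from B3LYP-D3(BJ)/def2-SVP in the gas phase and every barrier as measured from the separated molecules. On the two barriers, the blind forecast that the difluoromethyl member would have the lower barrier holds: the barrier in electronic energy above the separated molecules at ωB97M-V/def2-TZVP//B3LYP-D3(BJ)/def2-SVP in the gas phase for the difluoromethyl member, 18.6 kcal/mol, is lower than that for the cyclopropyl member, 26.1 kcal/mol. The blind forecast of 5.0 kcal/mol for the gap by which the difluoromethyl member would lie below the other, both barriers taken in electronic energy above the separated molecules at ωB97M-V/def2-TZVP//B3LYP-D3(BJ)/def2-SVP in the gas phase, came out 2.5 kcal/mol too small. Taken member against member, the barrier in electronic energy above the separated molecules at ωB97M-V/def2-TZVP//B3LYP-D3(BJ)/def2-SVP in the gas phase of the cyclopropyl member lies 7.5 kcal/mol above that of the difluoromethyl member.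

What happens at C5 itself, where the group stands? The bonds to ask about there are H7-C5 and H7-C7, the two that carry H7. By bond order is meant the Wiberg bond order in the IAO basis, by charge the IAO charge, at B3LYP-D3(BJ)/def2-SVP. The optimised structures have lengths of 1.32 Å for H7-C5 and 1.34 Å for H4-O2 and 1.36 Å for H7-C7 and 1.09 Å for O4-H4 at the transition state of the difluoromethyl member, against lengths of 1.33 Å for H7-C5 and 1.22 Å for H4-O2 and 1.35 Å for H7-C7 and 1.16 Å for O4-H4 at the transition state of the cyclopropyl member. Across the hydrogen in flight and its neighbours, the two members are about the same in the H7-C5 distance, the H7-C7 distance, the charge on H7, the charge on C7, the charge on H4 and the charge on O2, all at the transition state. On the carbon that receives H7, the charge on C5 at the transition state of the cyclopropyl member, 0.21 e, is more positive than that at the transition state of the difluoromethyl member, 0.18 e.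

What of the other hydrogen? O2 is bonded to C5, and H4 arrives there from O4. At the receiving end, H4-O2 at the transition state of the difluoromethyl member, 1.34 Å, is longer than that bond at the transition state of the cyclopropyl member, 1.22 Å. At the alcohol end, O4-H4 at the transition state of the difluoromethyl member, 1.09 Å, is shorter than that bond at the transition state of the cyclopropyl member, 1.16 Å.

How evenly do the four bonds change within each member? At the transition state of the difluoromethyl member, H7-C7 and H7-C5 are about equally far along, and at the transition state of the difluoromethyl member, H4-O2 and O4-H4 are about equally far along. H7-C5, H4-O2, H7-C7 and O4-H4 are about equally far along at the transition state of the cyclopropyl member. As for the place of the saddle point on the path, the transition state is central in both members.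

Where does each step end, once the aldehyde and the new alcohol have parted? The reaction energy in electronic energy between the separate, relaxed molecules of the two sides at ωB97M-V/def2-TZVP//B3LYP-D3(BJ)/def2-SVP in the gas phase for the cyclopropyl member, -3.0 kcal/mol, is higher than that for the difluoromethyl member, -13.4 kcal/mol.

And the O4-H4 distance at the transition state, how does it go with the barrier?

In this pair the lower barrier in electronic energy above the separated molecules at ωB97M-V/def2-TZVP//B3LYP-D3(BJ)/def2-SVP in the gas phase goes with the shorter O4-H4 distance at the transition state.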